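What do the two structures show as drawn? The amino member is `N#[C:5][CH2:6]/[C:9](O)=[N:2]/N` and the hydroxy member is `N#[C:5][CH2:6]/[C:9](O)=[N:2]/O`. In each, C9 carries a hydroxy group, is doubly bonded to N2 and singly bonded to the methylene carbon C6. C6 in turn carries the cyano carbon C5.

Which bonds must change? The products are `N#[C:5][N:2](N)[C:9](O)=[CH2:6]` and `N#[C:5][N:2](O)[C:9](O)=[CH2:6]`. Set beside the reactants, they show that N2-C5 forms and C6-C5 breaks. C6-C9 rises to a double bond, and C9-N2 drops to a single bond. The four reacting atoms N2, C5, C6 and C9 make up a ring of four atoms at the transition state.

What is changed, and where does it sit? The one group that varies stands on N2 itself, an atom that receives a new bond. It is an amino group in one reaction and a hydroxy group in the other. Everything else is drawn alike.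

What would one expect from that alone? The forecaster reasoned that N2 has to give its lone pair to C5 at the saddle point. It reasoned that a group enriching N2 should make the step easier and that a group draining it should make the step harder. Both groups were thought to bring lone pairs next to N2, but the forecaster argued that oxygen would pull density out of N2 by induction more strongly than nitrogen. The forecaster also thought that the amino group would better tolerate positive charge building on N2. It expected the amino group to sit more comfortably beside the cyano group in the product, with part of that felt at the saddle point.

How are the energies counted? For all that comes next, barriers are counted from the reactant as the data set optimised it on its own; unless something else is named they are given in electronic energy, in the gas phase, at B3LYP-D3/TZVP. The energies are the RGD1 data set's own, at B3LYP-D3/TZVP; the set assigned each saddle point to its reaction with a trained classifier and reports no path followed from any of them at a DFT level; bond orders and charges are ours, at B3LYP-D3(BJ)/def2-SVP on the data set's geometries.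

How high is one barrier against the other? The calculation gives a clear difference: the barrier in electronic energy at B3LYP-D3/TZVP in the gas phase (above the reactant as the data set optimised it on its own) of the hydroxy member lies 3.0 kcal/mol above that of the amino member. On which member it is: the blind forecast that the amino member would have the lower barrier holds: the barrier in electronic energy at B3LYP-D3/TZVP in the gas phase (above the reactant as the data set optimised it on its own) for the hydroxy member, 68.5 kcal/mol, is higher than that for the amino member, 65.5 kcal/mol. On the size of the gap: the blind forecast of 3.0 kcal/mol for the gap by which the amino member would lie below the other, both barriers taken in electronic energy at B3LYP-D3/TZVP in the gas phase (above the reactant as the data set optimised it on its own), came out exactly right, which counts as a hit.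

What do the two saddle points look like? A word on terms comes before that: by bond order is meant the Wiberg bond order in the IAO basis, at B3LYP-D3(BJ)/def2-SVP on the data set's geometries. On the position of each saddle point, the transition state is late in both members. On N2-C5, C6-C5 and how evenly they change, the two members are about the same in the N2-C5 distance, the C6-C5 distance, the mean share of their change in bond order that the two forming and breaking bonds have made and the synchronicity, all at the transition state.

Where does each step come out in energy? By the calculation, the reaction energy in electronic energy at B3LYP-D3/TZVP in the gas phase (between the molecules of the two sides, each as the data set optimised it on its own) for the amino member, 22.3 kcal/mol, is lower than that for the hydroxy member, 24.3 kcal/mol.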